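`FC(F)[C:3]1=[CH:2][C@@H:4](c2ccccc2)[N:5]=[N:1][CH2:7]1>>FC(F)[C:3](/[CH:2]=[CH:4]\c1ccccc1)=[CH2:7].[N:5]#[N:1]`

`O=C[C:3]1=[CH:2][C@H:4](c2ccccc2)[N:5]=[N:1][CH2:7]1>>O=C[C:3](/[CH:2]=[CH:4]\c1ccccc1)=[CH2:7].[N:5]#[N:1]`

Each of the two reactions drawn here, read from left to right, is a retro-Diels-Alder loss of dinitrogen from a 3,6-dihydropyridazine to a diene.

Both reactions share one ring skeleton and one set of atom labels. Each reactant is a six-membered ring of four carbon atoms and two nitrogen atoms, and it carries a phenyl group. The ring atoms in sequence are C3, C2, C4, N5, N1 and C7, and C7 is bonded to C3. A double bond joins C2 to C3 and another joins N1 to N5; C7 is a methylene carbon, and C4 bears the phenyl group and one hydrogen. Two bonds break, C4-N5 and C7-N1, and no two atoms that stand apart in the reactant become bonded. Between the drawn reactant and products, C4-C2 rises to a double bond, C3-C7 rises to a double bond, N1-N5 rises to a triple bond and C2-C3 drops to a single bond. The one group that is changed stands on C3: the difluoromethyl member has a difluoromethyl group there, the formyl member a formyl group. C3 is an atom of neither broken bond. It is directly bonded to C7, one end of the broken C7-N1, and C2 separates it from C4, one end of the broken C4-N5. Each reaction gives two products: dinitrogen, made of N1 and N5, and an open-chain diene. The methylene carbon C7 is one end of that diene; C4, with its phenyl group, is the other, and the changed group remains on C3.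

The two barriers have the same kind of zero: the reactant at its lowest located minimum; the barriers are given in electronic energy, all of them at B3LYP-D3(BJ)/def2-SVP; a gap is called only where it is larger than 1.0 kcal/mol; the energies in both media rest on the geometries optimised in the gas phase.

In the gas phase, the difluoromethyl member has a barrier of 9.3 kcal/mol and the formyl member one of 7.0 kcal/mol: the two lie 2.3 kcal/mol apart, and the formyl member has the lower barrier.

The difluoromethyl member comes to a barrier of 10.4 kcal/mol in a conductor-like polarizable continuum model of toluene, the formyl member to one of 8.2 kcal/mol: the formyl member has the lower barrier, by 2.2 kcal/mol.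

From the gas phase to the conductor-like model of toluene the difluoromethyl member's barrier moves by +1.1 kcal/mol and the formyl member's by +1.2 kcal/mol: the gap (the formyl member's barrier less the difluoromethyl member's) goes from -2.3 kcal/mol to -2.2 kcal/mol and so moves by 0.1 kcal/mol.

Over 315 counted pairs, made of 253 reactions of this class, 1.1 kcal/mol is the median size of a barrier's move and 0.2 kcal/mol that of a gap's; eight of ten gaps move by 0.4 kcal/mol or less; the order that is called in the gas phase, in 144 pairs, stands in the conductor-like model of toluene in 127, is turned round in none and is too close to call in 17; this pair is among those counted.

Should a further pair of this class come up, carry the gap over from the gas phase to the conductor-like model of toluene unchanged and allow 0.4 kcal/mol, which covers eight cases of ten; a barrier by itself moves by 1.1 kcal/mol in the median, at least twice as far as a gap (0.2 kcal/mol); the 0.4 kcal/mol comes from the spread of the gaps' moves and says nothing of the error of the continuum model.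

Here the gap moves by 0.1 kcal/mol, which is within the allowance of 0.4 kcal/mol; the order of the two holds, with the formyl member the lower in the gas phase as in the conductor-like model of toluene.

How often such an estimate holds was counted on some computed cases of the class; for further cases it may hold less often.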